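What the forecaster saw was this: `c1cc2NC(c3c(=O)n(c[c:2]([CH:9]=[CH2:8])c3O)CCC(C)C)=NS(c2cc1NS(=O)(C)=O)(=O)=O.[C:3](F)(F)F>>C(C)(CCn1c(c(c(O)[c:2]([CH:9][CH2:8][C:3](F)(F)F)c1)C1=NS(=O)(c2cc(NS(=O)(C)=O)ccc2N1)=O)=O)C`. The forecaster thought that a strongly electrophilic radical should meet a vinyl group on an electron-rich ring here.

I read the labels before going on. C2 is a ring carbon and carries the vinyl group. C9 is the vinyl carbon bonded to C2. C8 is the methylene end of that group. C3 is the carbon of the trifluoromethyl radical. One bond forms: C8-C3. C8-C9 drops to a single bond. In the product C9 carries the unpaired electron.

The drawing shows an addition of a carbon radical at the methylene carbon of a vinyl arene.

Now I follow the forecaster's reasoning. The forecaster reasoned that the spin on C9 should spread into the ring through C2. The forecaster argued that polar effects should favour the addition. It pictured a low-lying singly occupied orbital on the radical and a high-lying filled orbital on the vinyl group. The forecaster judged that the strong new bond and the stabilised radical should make the step strongly exothermic. The forecaster concluded that the transition state should be early and the barrier should stay down. It reasoned that the forming bond should be long there, with only slight lengthening of the double bond. The forecaster assumed that weak attraction between the two partners should add a little to the barrier. It guessed one value for the barrier and one for the C8-C3 distance.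

Time for the calculation. Barriers count from the partners' complex, in gas-phase electronic energy. The source of both geometries and energies is a neural network potential, OrbMol v2.

I ask for the height of the barrier. The computation returns a barrier of 1.0 kcal/mol. The blind guess of 3.0 kcal/mol for the barrier turned out 2.0 kcal/mol too high. The start is one located arrangement of the partners, in one conformer, which need not be the lowest.

How much energy does the step release? The computed answer is a reaction energy of -45.0 kcal/mol, from one end of the path to the other.

I move to the geometry and set the pictures side by side. The vinyl double bond comes up now. Its three pictures show a C8-C9 separation of 1.33 Å at the path's start, a C8-C9 distance of 1.34 Å at the saddle point and a C8-C9 distance of 1.49 Å at the end of the path.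

I take the bond that joins the vinyl group to the ring. Here the three pictures show C9-C2 of length 1.47 Å at the path's start, a C9-C2 distance of 1.46 Å in the transition state and a C9-C2 distance of 1.40 Å at the product end.

One bond remains, the new one. The optimised product has C8-C3 of length 1.52 Å at the path's end. The saddle point has a C8-C3 distance of 2.58 Å at the transition state. The forecast of 2.40 Å for C8-C3 turned out 0.18 Å too short. The potential was trained to match ωB97M-V with def2-TZVPD.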